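`[CH2:3]=[O+:7][O-:1].N#Cc1cccc([CH:6]=[CH2:5])c1`

C3-C5 and O1-C6 are the two bonds to be made in the reaction as drawn, `[CH2:3]=[O+:7][O-:1].N#Cc1cccc([CH:6]=[CH2:5])c1>>N#Cc1cccc([C@@H:6]2[O:1][O:7][CH2:3][CH2:5]2)c1`. The step drawn here, read from left to right, is a 1,3-dipolar cycloaddition of a carbonyl oxide to an alkene. The left side holds two molecules. The first, `[CH2:3]=[O+:7][O-:1]`, is the carbonyl oxide: C3 is a methylene carbon doubly bonded to O7, O7 carries the formal positive charge, and its neighbour O1, a terminal oxygen, carries the formal negative charge. The second, `N#Cc1cccc([CH:6]=[CH2:5])c1`, is a benzene ring bearing a cyano group and, meta to it, a vinyl group; C6 is the vinyl carbon attached to the ring and carries one hydrogen, and C5 is the methylene end. The right side holds one molecule, `N#Cc1cccc([C@@H:6]2[O:1][O:7][CH2:3][CH2:5]2)c1`, with a five-membered ring. That ring runs C6, O1, O7, C3, C5 and back to C6. C3-O7 drops to a single bond, and C5-C6 drops to a single bond; no bond is drawn as broken outright. O1 and O7 carry no formal charge on this side. C6 is a stereocentre here, drawn in one configuration. Both levels are run on one set of geometries, from B3LYP-D3(BJ)/def2-SVP; reaction energies are differences between the separate, relaxed molecules of the two sides; the energies are electronic, in the gas phase. At B3LYP/def2-SVP this step's reaction energy is -61.5 kcal/mol; at B3LYP-D3(BJ)/def2-SVP it is -66.1 kcal/mol: a shift of -4.6 kcal/mol. For this class (241 counted steps), the median shift is -5.2 kcal/mol, with eight of ten between -6.5 kcal/mol and -4.5 kcal/mol; among those counted, this step lies inside that span. On a further step of the class, the class's rule gives its reaction energy at B3LYP-D3(BJ)/def2-SVP as the one at B3LYP/def2-SVP less 5.2 kcal/mol, usually to within 1.3 kcal/mol (how far the span above reaches from its median); what the margin covers is the shift's spread among the counted steps, not the error of either level. Applied to this step, the rule turns -61.5 kcal/mol into -66.7 kcal/mol (less 5.2 kcal/mol), against -66.1 kcal/mol at B3LYP-D3(BJ)/def2-SVP; 0.6 kcal/mol apart, inside the margin.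

How often such an estimate holds was counted on some computed cases of the class; for further cases it may hold less often.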